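`C[C@@H:9]1[N:3]=[N:7][CH2:1][CH:6]=[C:4]1Br`

A methyl group on C9 and a bromine atom on the neighbouring C4 are the substituents that the drawing places beside the reacting atoms: `C[C@@H:9]1[N:3]=[N:7][CH2:1][CH:6]=[C:4]1Br>>C/[CH:9]=[C:4](/Br)[CH:6]=[CH2:1].[N:3]#[N:7]`. The reactant is a six-membered ring, closed through C9, N3, N7, C1, C6 and C4. C9 is a stereogenic carbon that bears its methyl group and one hydrogen, and it is bonded to N3 on one side and to C4 on the other. N3 and N7 are joined by a double bond, and N7 is bonded to C1, an unsubstituted methylene carbon. C4 is double-bonded to C6, which bears one hydrogen and connects to C1. In the reaction, C9-N3 breaks and C1-N7 breaks, which opens the ring and releases N3 and N7 as dinitrogen, the two atoms now held by a triple bond. In the open-chain diene that remains, C9-C4 rises to a double bond, C6-C1 rises to a double bond with C1 as a methylene end, and C4-C6 drops to a single bond.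

A card (a summary in numbers, counted over reactions of one class) of this reaction's class rests on 42 reactions that we have computed ourselves; each is, as drawn, a retro-Diels-Alder loss of dinitrogen from a 3,6-dihydropyridazine to a diene; these reactions all start from a 3,6-dihydropyridazine with groups beside nitrogen and on the double bond; of each the card counts the path that forms the new stereogenic double bond in the (E) form. Measured from the minimum at the reactant end of the path, every barrier here is an electronic energy at ωB97M-V/def2-TZVP//B3LYP-D3(BJ)/def2-SVP in the gas phase. 12.5 kcal/mol is the card's median barrier, and 9.9 kcal/mol to 16.7 kcal/mol holds eight of ten of its barriers. On its own members, one left out at a time, the card's estimate errs by 2.3 kcal/mol on the mean and stays within two kcal/mol for 45% of them. The card's estimate for this reaction, made without it, comes to 12.3 kcal/mol. 16.4 kcal/mol is the barrier from this reaction's own calculation. Held against the range that eight in ten of the card's barriers fill, this barrier lies inside it. The estimate stands 4.1 kcal/mol too low, which is larger than the 2.3 kcal/mol that the card errs by on the mean. The card tells the two breaking bonds by their length: in each of its reactions the shorter one and the longer one; at the saddle point, the shorter breaking bond (C9-N3 here): between 1.66 Å and 1.85 Å in eight of ten of the card's reactions, 1.76 Å by the card's estimate, 1.85 Å in the calculation; the longer breaking bond (C1-N7 here): between 1.85 Å and 1.96 Å in eight of ten of the card's reactions, 1.89 Å by the card's estimate, 1.86 Å in the calculation.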